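Which bonds have to be made and broken, and between which named atoms, in `[CH2:5]=[O+:2][O-:3].C1COC(C[OH:4])O1>>C1COC(C[O:4][CH2:5][O:2][OH:3])O1`?

C5-O4 and O3-H4 have to be made, and O4-H4 has to be broken. As drawn, from left to right, this step is an addition of the O-H bond of a single water or alcohol molecule across a carbonyl oxide, computed in the gas phase.

The left side holds two molecules. The carbonyl oxide is a chain of three heavy atoms: C5 is a methylene end, O2 is the central oxygen with a formal positive charge and a double bond to C5, and O3 is the terminal oxygen with a formal negative charge. Its partner is an alcohol, a five-membered dioxolane ring with two ring oxygens and a hydroxymethyl group on the ring carbon between them. O4 is the hydroxyl oxygen of that group, a primary alcohol oxygen, and H4 is the hydrogen on it.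

The right side holds one molecule, a hydroperoxide. The atoms O4, C5, O2, O3 and H4 stand there in one unbranched chain, in that order. C5 is a methylene group between the two oxygens O4 and O2, and C5-O2 drops to a single bond. O4 is an ether oxygen on the product side, and O3 ends the chain as the hydroxyl end of the peroxide. The two formal charges of the carbonyl oxide are gone.

The two reaction energies told here are taken between the separate, relaxed molecules of the two sides, as the product side's energy less the reactant side's; throughout this class two molecules become one; the geometries, the harmonic frequencies and the energies all come from one level, B3LYP-D3(BJ)/def2-SVP in the gas phase. For this step the calculation gives a reaction energy of -53.9 kcal/mol in electronic energy and of -49.8 kcal/mol with zero-point energy: its correction is +4.1 kcal/mol. Zero-point energy is what vibrations hold even at absolute zero; two molecules end as one, so free motion has turned into further vibrations, and the product side holds more zero-point energy. Whatever the class, over 22,029 computed steps in which two molecules become one, the largest with 28 non-hydrogen atoms, the corrections have their median at +4.5 kcal/mol; +3.4 kcal/mol to +5.6 kcal/mol holds four in five; where no class is known, add 4.5 kcal/mol to the electronic reaction energy and keep a margin of 1.1 kcal/mol. That count is mostly of cycloadditions, though, and a whole class of any kind can lie outside its margin. Counting this class alone, 95 steps give a median correction of +3.7 kcal/mol, four in five between +2.9 kcal/mol and +4.9 kcal/mol; this step's own correction lies inside that range. The class's rule gives a further step's reaction energy with zero-point energy as its electronic reaction energy plus 3.7 kcal/mol, give or take 1.2 kcal/mol, that range's farthest reach from its median; what the margin covers is the correction's spread, not the error of a reaction energy. Here the rule by the count of molecules yields -49.4 kcal/mol and the calculation -49.8 kcal/mol: a gap of 0.4 kcal/mol, inside that rule's margin of 1.1 kcal/mol. The class's rule on this step: -53.9 kcal/mol plus 3.7 kcal/mol gives -50.2 kcal/mol, 0.4 kcal/mol from the computed -49.8 kcal/mol, inside the class's margin of 1.2 kcal/mol; of the two rules neither lands nearer.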